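The bonds to be made and broken in `COC(=O)[C:5]1=[CH:7][C@@H:8]2[C@@](C)(Br)C[C@H:2]1[O:4][C:6]2=O>>COC(=O)[C:5]1=[CH:2]C[C@](C)(Br)[CH:8]=[CH:7]1.O=[C:6]=[O:4]` are these: C8-C6 and C2-O4 break, and no two atoms that stand apart on the left are newly joined by a bond between separate fragments on the right.

As drawn, from left to right, this step is a retro-Diels-Alder loss of carbon dioxide from the bicyclic adduct of a 2-pyrone and an alkene.

The reactant, `COC(=O)[C:5]1=[CH:7][C@H:8]2[C:6](=O)[O:4][C@@H:2]1C[C@]2(C)Br`, contains a six-membered carbocycle spanned by a two-atom lactone bridge of one ring oxygen and one carbonyl carbon. At one end of that bridge, C2 carries one hydrogen and is bonded to C5, to the ring oxygen O4 and to a ring methylene carbon. At the other end, C8 carries one hydrogen and is bonded to C7, to the carbonyl carbon C6 and to the ring carbon that bears a methyl group and a bromine atom. That ring carbon is joined to the methylene carbon. C5 bears the methyl ester group and is double-bonded to C7, which carries one hydrogen.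

The right side holds two molecules. One is `COC(=O)[C:5]1=[CH:2]C[C@](C)(Br)[CH:8]=[CH:7]1`, a six-membered carbocycle with two carbon-carbon double bonds, and the other is carbon dioxide, `O=[C:6]=[O:4]`, made up of C6, O4 and the carbonyl oxygen of the bridge. In the carbocycle, C5-C2 rises to a double bond and C8-C7 rises to a double bond, while C7-C5 drops to a single bond. In the carbon dioxide, O4-C6 rises to a double bond.

One set of geometries, optimised at B3LYP-D3(BJ)/def2-SVP, serves both levels; electronic energies in the gas phase are used throughout; each reaction energy is taken between the separate, relaxed molecules of the two sides.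

At M06-2X/def2-TZVP this step's reaction energy is -7.8 kcal/mol; at ωB97M-V/def2-TZVP it is -5.6 kcal/mol; that is a shift of +2.2 kcal/mol.

For this class (384 counted steps), the same change of level shifts the reaction energy by +1.8 kcal/mol in the median, by +1.4 kcal/mol to +2.4 kcal/mol in eight of ten; among those counted, this step lies inside that span.

For a further step of this class, add 1.8 kcal/mol to the value at M06-2X/def2-TZVP, and the result estimates that step's reaction energy at ωB97M-V/def2-TZVP, give or take 0.6 kcal/mol, as far as that span reaches from the median; what the margin covers is the shift's spread among the counted steps, not the error of either level.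

For this step the rule yields -7.8 kcal/mol plus 1.8 kcal/mol, that is -6.0 kcal/mol, where ωB97M-V/def2-TZVP gives -5.6 kcal/mol; the two values lie 0.4 kcal/mol apart, inside the margin.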